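`C/[CH:3]=[CH:1]/[CH2:7][O:5]/[CH:8]=[CH:2]/C#N>>C[C@@H:3]([CH:1]=[CH2:7])[C@H:2](C#N)[CH:8]=[O:5]`

As drawn, the reactant is an allyl vinyl ether: a butenyl group on one side of the ether oxygen, a vinyl group with a cyano group at its end on the other. The product is an aldehyde that carries a cyano group, a methyl group and a terminal vinyl group. One bond forms, C2-C3, and one bond breaks, O5-C7.

Reactant end of the path, transition state, product end: in that order, the labelled atoms' IAO charges, at B3LYP-D3(BJ)/def2-SVP, in e: C2 -0.29, -0.27, -0.19; C8 0.12, 0.19, 0.27; O5 -0.30, -0.42, -0.35; C7 -0.05, -0.13, -0.28; C1 -0.17, -0.16, -0.13; C3 -0.10, -0.02, -0.07.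

O5 is the ether oxygen of the reactant, bonded to the allylic methylene carbon and to a vinyl carbon, and it is the aldehyde oxygen of the product. In the calculation, among the labelled atoms O5 has become more negative by 0.12 e on the way to the transition state, more than any other.

Once more in the order reactant end of the path, transition state, product end, the bonds that change have these Wiberg orders (IAO basis, at B3LYP-D3(BJ)/def2-SVP): C2-C3 0.00, 0.24, 0.93; O5-C7 0.91, 0.26, 0.00; C8-O5 1.15, 1.54, 1.95; C7-C1 1.03, 1.50, 1.97; C2-C8 1.69, 1.36, 0.95; C1-C3 1.91, 1.45, 1.01.

O5-C7 joins the ether oxygen to the methylene carbon of the butenyl group, and C2-C3 joins the carbon that bears the cyano group to the carbon that bears the methyl group. With the six reacting atoms in a boat-shaped ring, among the bonds that form or break the one furthest along at the transition state is O5-C7, which breaks, at 71% of its change in bond order; the one least far along is C2-C3, which forms, at 26%.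

Over the bonds that form or break (C2-C3 and O5-C7), and not over those that only change their order, the synchronicity at the transition state comes to 0.53; at 1 all of them would have gone through the same share of their change in bond order.

In the mode that belongs to the single imaginary frequency of 285i cm-1 at the transition state, O5-C7 has the largest share of the stretching of the two forming and breaking bonds: 61%.

Reactant end of the path, transition state, product end: in that order, the sum of the Wiberg orders of the changing bonds that end at one atom: O5 (O5-C7 and C8-O5): 2.06, 1.80, 1.95, the transition state's the lowest of the three.

For the passage from the ether to the aldehyde through this ring, the computed result is a barrier of 34.7 kcal/mol in electronic energy above the reactant at its lowest located minimum at ωB97M-V/def2-TZVP//B3LYP-D3(BJ)/def2-SVP in the gas phase.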